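`COC(=O)[C:3](S(C)(=O)=O)=[N+:6]=[N-:1].FC(F)[C:4]#[CH:7]`

What does it do to this ring-forming step if the methylsulfonyl group on C3 is replaced by an ethyl group?

Let us start with that one swap, and with the drawings. The methylsulfonyl member starts from `COC(=O)[C:3](S(C)(=O)=O)=[N+:6]=[N-:1]`, the ethyl member from `CC[C:3](C(=O)OC)=[N+:6]=[N-:1]`, and each meets the same partner, `FC(F)[C:4]#[CH:7]`. The ester group on C3 is present in both. Written out for the methylsulfonyl member, the reaction is `COC(=O)[C:3](S(C)(=O)=O)=[N+:6]=[N-:1].FC(F)[C:4]#[CH:7]>>COC(=O)[C@:3]1(S(C)(=O)=O)[N:6]=[N:1][C:4](C(F)F)=[CH:7]1`.

Read it atom by atom. Two bonds form, C3-C7 and N1-C4. C7-C4, drawn triple in the partner, is drawn double in the product, and C3-N6 drops from a double to a single bond. The ring atoms, in order, are C3, N6, N1, C4 and C7, five in all, with the difluoromethyl group on C4 and a hydrogen on C7. The swapped group stands directly on C3, an atom that gains a bond, and it stays there in the product, beside the ester group.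

That placing opens some questions, and it helps to hold them apart. How high is the barrier in each member? What happens at C3 itself at the transition state? What happens at N1, at the other end of the reacting chain, where the second new bond forms? Where does each step end?

Take the barrier now. Before any energy, note that here the level is ωB97M-V/def2-TZVP//B3LYP-D3(BJ)/def2-SVP in the gas phase, energies are told in electronic energy and a barrier is measured from the separated molecules, save where something else is named. In the calculation, going from the methylsulfonyl member to the ethyl member lowers the barrier in electronic energy above the separated molecules at ωB97M-V/def2-TZVP//B3LYP-D3(BJ)/def2-SVP in the gas phase by 5.3 kcal/mol, from 19.1 kcal/mol to 13.8 kcal/mol. For comparison, the barrier in electronic energy above the separated molecules at B3LYP-D3(BJ)/def2-SVP in the gas phase for the ethyl member, 10.5 kcal/mol, is lower than that for the methylsulfonyl member, 13.6 kcal/mol.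

Now put the two transition states side by side. For the terms used next, by bond order is meant the Wiberg bond order in the IAO basis, by charge the IAO charge, at B3LYP-D3(BJ)/def2-SVP. Across the pair, the transition state is early in both members. Beyond that, the two members are about the same in the mean share of their change in bond order that the two forming bonds have made, the charge on C7, the charge on C4 and the synchronicity, all at the transition state.

Attention can go to the two ends of the chain. Begin with C3, the atom that carries the swapped group and the carbon end of the new bond C3-C7. What charge does it hold at the saddle point? Here the charge on C3 at the transition state of the methylsulfonyl member, -0.25 e, is more negative than that at the transition state of the ethyl member, -0.01 e. Now cross to N1, the nitrogen end of the new bond N1-C4. What charge does that atom hold? At this end, the charge on N1 at the transition state of the ethyl member, -0.06 e, is more negative than that at the transition state of the methylsulfonyl member, -0.02 e.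

What remains is the end of the step, the finished ring in each member. For these products, the reaction energy in electronic energy between the separate, relaxed molecules of the two sides at ωB97M-V/def2-TZVP//B3LYP-D3(BJ)/def2-SVP in the gas phase for the methylsulfonyl member, -50.3 kcal/mol, is higher than that for the ethyl member, -52.0 kcal/mol.

Now the charges at the transition state: does one of them go with the barrier in this pair?

In this pair the lower barrier in electronic energy above the separated molecules at ωB97M-V/def2-TZVP//B3LYP-D3(BJ)/def2-SVP in the gas phase goes with the more negative charge on N1 at the transition state.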